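How far along its path does the saddle point of this step lie, and where does that place it among the steps of its own class?

At the reactant end of the path, before any bond has started to change, the two molecules are `[cH:7]1[cH:1][n:8][n:4][cH:2][n:6]1` and `CN(C)[CH:10]=[CH2:9]`. The whole step as drawn is `[cH:7]1[cH:1][n:8][n:4][cH:2][n:6]1.CN(C)[CH:10]=[CH2:9]>>CN(C)[C@@H:10]1[C@@H:2]2[N:4]=[N:8][C@@H:1]([CH:7]=[N:6]2)[CH2:9]1`. As drawn, from left to right, this step is a Diels-Alder reaction of an azine with an alkene.

The azine is a six-membered ring of three carbons and three nitrogens, with the atoms in the order C7, C1, N8, N4, C2, N6. N8 and N4 are direct neighbours, and N6 stands apart from them, separated from N4 by C2 and from N8 by C1 and C7. The ring carries no substituent: C1, C2 and C7 each bear one hydrogen, and the three nitrogens bear none. C1 and C2 stand opposite each other across the ring, with two atoms between them on either way round. Their surroundings differ as drawn: C1 has N8 on one side and C7 on the other, whereas C2 has a nitrogen on both sides, N4 and N6.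

The alkene has two different ends. C9 is a methylene end with two hydrogens. C10 bears one hydrogen and the dimethylamino group, which is attached to it through nitrogen.

Two bonds form in this step. C1-C9 joins the ring carbon next to N8 and C7 to the methylene end. C2-C10 joins the ring carbon between the two nitrogens to the carbon that bears the dimethylamino group. None of the drawn bonds breaks. C9-C10 drops to a single bond. N8-N4 rises to a double bond, and C7-N6 rises to a double bond. C1-N8, N4-C2, C7-C1 and C2-N6 each drop to a single bond.

The product is `CN(C)[C@H:10]1[CH2:9][C@@H:1]2[CH:7]=[N:6][C@H:2]1[N:4]=[N:8]2`, a bicyclic molecule. C1 and C2 are its bridgeheads, each still bearing its hydrogen, and three bridges of two atoms link them: N8-N4, C7-N6 and C9-C10. The dimethylamino group stands on C10, next to the bridgehead C2, and the methylene C9 is bonded to the bridgehead C1.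

At B3LYP-D3(BJ)/def2-SVP in the gas phase: electronic energies, counted from the complex of the two partners; a bond's progress is the share made of its change in Wiberg bond order between the path's two ends. 20.4 kcal/mol up to the saddle point, -1.0 kcal/mol from end to end of the path. The saddle point in numbers: C1-C9 1.86 Å (bond order 0.60) and C2-C10 2.63 Å (bond order 0.16). There the two forming bonds have come 40% of their way on the mean; in its class, 210 steps computed alike, the median is 42% and eight of ten lie between 39% and 44%: this step lies at the lower edge of that span, within a point of its end. These steps split at their median reaction energy, -7.0 kcal/mol: the more downhill half has its saddle points at a median of 41%, the other half at 43%: in this class the bonds have come less far at the saddle points of the more downhill steps; this step is of the less downhill half. Its class beside two others computed alike, in the order of their median reaction energies; each gives that median and the median of how far the bonds have come at the saddle points: 205 steps of the kind a 1,3-dipolar cycloaddition of a nitrile sulfide to an alkyne: -75.4 kcal/mol, 18%; 94 steps of the kind a six-electron ring closure of a dienylketene to a cyclohexa-2,4-dienone: -28.2 kcal/mol, 28%; this step's own class, 210 steps: -7.0 kcal/mol, 42%. On a next step of this step's class allow for 3 points to either side of the class's median: eight of ten or more of its steps lie within that; less far the more downhill that next step is. On the same geometries the more reliable ωB97M-V/def2-TZVP gives this step a reaction energy of -7.4 kcal/mol. ωB97M-V/def2-TZVP also gives this step a barrier of 24.5 kcal/mol, though it may overshoot there. At ωB97M-V/def2-TZVP the median reaction energy for this step's class would be about -13 kcal/mol in place of -7.0 kcal/mol. At ωB97M-V/def2-TZVP the median reaction energy for the 1,3-dipolar cycloaddition of a nitrile sulfide to an alkyne would be about -83 kcal/mol in place of -75.4 kcal/mol.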